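A first look goes to the two structures as drawn: `C=[C:2]([C:1]#N)/[CH:3]=[N:9]/N>>C=[C:2]=[CH:3][N:9](N)[C:1]#N`. The forecaster thought first of a cyano group moving as a whole from C2 to N9 across the three-atom unit C2, C3, N9. In the reactant, C2 bears three things: the terminal methylene group through a double bond, the nitrile carbon C1, and C3. C3 is joined to N9 by a double bond, and N9 carries the amino group. In the product, C1 is bonded to N9, which keeps its amino group and is bonded to C3, and C2 has become the central atom of an allene. Four bonds are involved: N9-C1 forms and C2-C1 breaks, while C2-C3 rises to a double bond and C3-N9 drops to a single bond.

The forecaster pictured the nitrile carbon C1 bridging both ends of the framework at the transition state. It reasoned that the linear migrating carbon could reach both termini at once. The forecaster judged a shift through a cyclic arrangement of four atoms to be normally demanding. The lone pairs on N9 and on its amino group should make N9 a good partner for the electron-poor nitrile carbon. That polar pairing should lower the cost of the new bond and keep the barrier well below those of purely hydrocarbon shifts. The forecaster guessed a barrier from that balance. The product was expected to lie not strongly downhill of the conjugated reactant, close to thermoneutral. Both partial bonds to C1 should then be long and of similar length. The forecaster reasoned that the cyano group would be shared nearly equally between C2 and N9. The forming bond should be slightly shorter than the breaking one, since nitrogen is the smaller atom. The forecaster concluded that the transition state would be central.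

The calculation locates a saddle point with a single imaginary frequency of 633i cm-1. Within that mode, of the stretching of the two forming and breaking bonds in the imaginary mode, C2-C1 makes up 81%, and of the stretching of the two forming and breaking bonds in the imaginary mode, N9-C1 makes up 19%. Along the path the bonds change in one stage.

Energies come next. Unless something else is named, an energy here is an electronic energy at B3LYP-D3(BJ)/def2-SVP in the gas phase, and a barrier is counted from the minimum at the reactant end of the path. The calculation gives a reaction energy in electronic energy between the minima at the two ends of the path at B3LYP-D3(BJ)/def2-SVP in the gas phase that comes to 35.7 kcal/mol. At this level the reaction is further uphill than the nearly thermoneutral step that the forecaster expected. For the climb itself, the computed result is a 79.7 kcal/mol barrier in electronic energy above the minimum at the reactant end of the path at B3LYP-D3(BJ)/def2-SVP in the gas phase. The blind forecast of 35.0 kcal/mol for the barrier in electronic energy above the minimum at the reactant end of the path at B3LYP-D3(BJ)/def2-SVP in the gas phase lies 44.7 kcal/mol under the calculated value.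

The breaking bond starts from C2-C1 at 1.44 Å at the reactant end of the path. The optimised saddle point shows C2-C1 at 1.89 Å at the transition state. The forecast of 2.05 Å for C2-C1 is 0.16 Å longer than the calculated value. The forming bond ends with N9-C1 at 1.34 Å at the product end of the path. For the same bond, the calculated saddle geometry has N9-C1 at 1.49 Å at the transition state. The forecast of 2.00 Å for N9-C1 is 0.51 Å longer than the calculated value.

Bond orders are Wiberg bond orders in the IAO basis and charges are IAO charges. Along the two bonds to C1 the calculation finds a bond order of 0.87 for N9-C1 at the transition state and a bond order of 0.48 for C2-C1. The framework carries a bond order of 1.45 for C2-C3 and a bond order of 1.29 for C3-N9. Measured against the two ends of the path, N9-C1 stands at 75% of its change in bond order, and C2-C1 stands at 55% of its change in bond order. The two forming and breaking bonds have made 65% of their change in bond order on average. At the transition state, C2-C1 is less advanced than N9-C1. The blind forecast that the transition state would be central does not hold: the saddle point is late.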